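`c1coc([C:1](/[CH:8]=[CH:2]\[CH:9]=[CH2:5])=[CH2:3])n1>>c1coc([C:1]2=[CH:8][CH:2]=[CH:9][CH2:5][CH2:3]2)n1`

`OC[C:1](/[CH:8]=[CH:2]\[CH:9]=[CH2:5])=[CH2:3]>>OC[C:1]1=[CH:8][CH:2]=[CH:9][CH2:5][CH2:3]1`

The pair shown is made of two reactions of a single class: from left to right as drawn, a 6 pi electrocyclic ring closure each time.

Both reactions run over the same six labelled carbons, in the sequence C3, C1, C8, C2, C9, C5, and each has a single molecule on either side. The left-hand side of the oxazol-2-yl member and of the hydroxymethyl member is an open-chain triene with methylene ends at C3 and C5. The right-hand side of each is a cyclohexadiene, whose six-membered ring consists of exactly these six carbons. C5-C3 is the new bond, joining the two methylene ends and closing the ring. C8-C1 rises to a double bond, and C9-C2 rises to a double bond. C5-C9, C2-C8 and C1-C3 each drop to a single bond. The one changed group is the substituent on C1. In the oxazol-2-yl member it is a five-membered oxazole ring, bound through its carbon between oxygen and nitrogen. In the hydroxymethyl member it is a methylene carbon bearing a hydroxyl group. On both sides of both reactions the group sits directly on C1, an atom whose bonds change, and C1 is bonded to C3, one end of the new bond.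

Right-hand side less left-hand side, taken between the reactant and the product, each at its lowest located minimum: that is either member's reaction energy; structures are not part of the comparison: reactants and products are the gas-phase ones in both media; the four reaction energies are electronic energies, computed at B3LYP-D3(BJ)/def2-SVP; two reaction energies within 1.0 kcal/mol of each other are too close to call; otherwise the more negative one is named as the lower.

In the gas phase the oxazol-2-yl member shows a reaction energy of -23.9 kcal/mol, the hydroxymethyl member one of -20.1 kcal/mol, so that the oxazol-2-yl member lies 3.8 kcal/mol lower.

In a conductor-like polarizable continuum model of acetonitrile the reaction energy of the oxazol-2-yl member is -23.5 kcal/mol and that of the hydroxymethyl member -19.8 kcal/mol: the oxazol-2-yl member is lower in reaction energy by 3.7 kcal/mol.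

The difference, the hydroxymethyl member's reaction energy less the oxazol-2-yl member's, is itself a reaction energy: that of a formal exchange, the hydroxymethyl member's reaction run forwards and the oxazol-2-yl member's run backwards.

The step from the gas phase to the conductor-like model of acetonitrile changes the reaction energy of the oxazol-2-yl member by +0.4 kcal/mol and that of the hydroxymethyl member by +0.3 kcal/mol: the difference goes from +3.8 kcal/mol to +3.7 kcal/mol, a change of 0.1 kcal/mol.

Within the class (108 counted pairs from 88 reactions), by size, reaction energies shift by 0.4 kcal/mol in the median and differences change by 0.2 kcal/mol; eight in ten differences change by no more than 0.6 kcal/mol; a lower member is named in the gas phase in 81 pairs; in the conductor-like model of acetonitrile that member stays lower in 73, gives way in none, and the call is too close in 8; this pair was itself counted.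

Given a further pair from this class, the difference in the gas phase serves as the estimate in the conductor-like model of acetonitrile, to within 0.6 kcal/mol eight times out of ten; the lower member stays the lower in 73 of 81 pairs that can be ranked; for a single reaction energy the median shift is 0.4 kcal/mol, two times the difference's 0.2 kcal/mol or more; whether the continuum model is right in itself, these counts do not say.

For this pair the rule is off by 0.1 kcal/mol, a miss within the 0.6 kcal/mol that covers eight pairs in ten; in the gas phase as in the conductor-like model of acetonitrile, the lower reaction energy belongs to the oxazol-2-yl member.

How often such an estimate holds was counted on some computed cases of the class; for further cases it may hold less often.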